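The reactant `CN1C[CH:6]=[C:5](N)[N:9]=[C:3]1N` is a six-membered ring that holds two ring nitrogens. C3 carries an amino group and is bonded to two ring nitrogens, the methylated one and N9. C5, the other neighbour of N9, carries the second amino group and is drawn with a double bond to C6. C6 bears one hydrogen and is joined to the ring methylene group, which leads back to the methylated nitrogen. In the product `CN1C[CH:6]2[C:3]1(N)[N:9]=[C:5]2N` the new bond C3-C6 closes across the ring. C5-C6 drops to a single bond, C5-N9 rises to a double bond, and C3-N9 drops to a single bond. The four reacting atoms C3, N9, C5 and C6 make up a four-membered ring in the product, and the rest of the old ring, with the new bond, makes up a second one fused to it.

From the structures one would expect a difficult closure. The forecaster reasoned that the link between the amino groups and the four-atom unsaturated chain would be given up. It reasoned further that C3 would end as a saturated carbon with nitrogen on three sides, so that the product should lie high above the reactant. The forecaster argued that the ring would deny the chain the rotation open to an acyclic one, and it therefore expected a costly climb. The forecaster inferred from the expected energy of the product that the saddle point should be late, with the new bond already largely made. The forecaster thought that the electronic reorganization would accompany the single bond formation, so that the path should run in one stage with no plateau.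

Two conventions are needed for the path. On energies, barriers are counted from the minimum at the reactant end of the path; unless something else is named they are given in electronic energy, in the gas phase, at B3LYP-D3(BJ)/def2-SVP. On the bonds, by bond order is meant the Wiberg bond order in the IAO basis.

The quantity to watch in the molecule is the separation of the two carbons that are to be joined. Near the start of the stretch, at 8% of the stretch of the path in which the bonds change the electronic energy at B3LYP-D3(BJ)/def2-SVP in the gas phase is 49.1 kcal/mol above the minimum at the reactant end of the path, with C3-C6 at 2.22 Å (bond order 0.14). What to look at next is the same pair of atoms close to the product end, where at 95% of that stretch the energy is 50.0 kcal/mol, with C3-C6 at 1.68 Å (bond order 0.83).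

Where does the saddle point lie between these two points? On its position, the blind forecast that the transition state would be late does not hold: judged by how far the bond changes have come, the transition state is central. On the course of the bond changes, the forecast that the path would run in one stage holds: along the path the bonds change in one stage.

How high is the top of the path? The calculation gives a barrier of 55.5 kcal/mol in electronic energy above the minimum at the reactant end of the path at B3LYP-D3(BJ)/def2-SVP in the gas phase. A single-point energy on the same geometries gives a barrier of 52.2 kcal/mol in electronic energy above the minimum at the reactant end of the path at ωB97M-V/def2-TZVP//B3LYP-D3(BJ)/def2-SVP in the gas phase. On the height, the blind forecast of 45.0 kcal/mol for the barrier in electronic energy above the minimum at the reactant end of the path at B3LYP-D3(BJ)/def2-SVP in the gas phase came out 10.5 kcal/mol too low.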